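`CCCC[S:7][O:8][CH2:4][C:1]#[CH:9]`

I start with what is drawn. A butyl chain sits on S7, and S7 is bonded to O8. O8 is bonded to the methylene carbon C4. C4 is joined by a single bond to C1. C1 carries a triple bond to C9, the terminal carbon with one hydrogen. The step as drawn: `CCCC[S:7][O:8][CH2:4][C:1]#[CH:9]>>CCCC[S@@:7]([CH:9]=[C:1]=[CH2:4])=[O:8]`. I read the changes off the two sides. C9-S7 forms. C4-O8 breaks. C1-C4 rises to a double bond, and so does O8-S7. The triple bond C9-C1 becomes a double bond. S7 keeps the butyl chain.

The step drawn here, read from left to right, is a [2,3]-sigmatropic rearrangement of a propargylic sulfenate to an allenyl sulfoxide.

Now the forecast, before any number. The forecaster pictured S7, O8, C4, C1 and C9 closing into one five-membered cyclic transition state with no intermediate. It reasoned that the path would run in one stage. The forecaster reasoned that a sulfinyl bond would be much stronger than the sulfur-oxygen single bond. The forecaster judged the product to lie well below the reactant, so it expected an early transition state. The forecaster reasoned that the weak, polarized C4-O8 would be stretched while C9-S7 was still long. It concluded that C4-O8 would change before C9-S7. The forecaster judged that rearrangements of this kind go readily, and it inferred its barrier from that.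

I move on to the path. What follows is electronic energy at B3LYP-D3(BJ)/def2-SVP in the gas phase wherever nothing else is named, with each barrier counted from the minimum at the reactant end of the path. The bond orders are of Wiberg's kind, in the IAO basis and the charges are IAO charges. I watch C9-S7 and C4-O8 on the climb: at 24% of the stretch of the path in which the bonds change the electronic energy at B3LYP-D3(BJ)/def2-SVP in the gas phase is 16.1 kcal/mol above the minimum at the reactant end of the path, with C9-S7 at 2.49 Å (bond order 0.20), C4-O8 at 1.52 Å (0.83).

Where does the transition state lie? The transition state comes at 45% of the stretch of the path in which the bonds change. The blind forecast that the transition state would be early does not hold: the two forming and breaking bonds have made 50% of their change in bond order at the transition state, on average: by that measure (under 40% early, over 60% late) it is central; where it lies on the way, in per cent of the stretch, is another measure.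

Do C9-S7 and C4-O8 change together or one after the other? At the transition state, C9-S7 and C4-O8 are about equally far along. Taken bond by bond, C9-S7 reaches half of its change at 44% of the stretch of the path in which the bonds change. For the other bond, C4-O8 reaches half of its change at 45% of that stretch. On the sequence of the two, the blind forecast that C4-O8 would change before C9-S7 along the path stays open: the calculation does not settle it.

How high is the saddle point? The calculation gives a barrier of 22.5 kcal/mol in electronic energy above the minimum at the reactant end of the path at ωB97M-V/def2-TZVP//B3LYP-D3(BJ)/def2-SVP in the gas phase. Beside it stands a barrier of 21.7 kcal/mol in electronic energy above the minimum at the reactant end of the path at B3LYP-D3(BJ)/def2-SVP in the gas phase. The blind forecast of 16.0 kcal/mol for the barrier in electronic energy above the minimum at the reactant end of the path at B3LYP-D3(BJ)/def2-SVP in the gas phase was 5.7 kcal/mol too low.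

I commit to the shape of the profile next. The blind forecast that the path would run in one stage holds: the path runs in one stage.

Then I check C9-S7 and C4-O8 again: at 98% of the stretch of the path in which the bonds change the electronic energy at B3LYP-D3(BJ)/def2-SVP in the gas phase is 9.6 kcal/mol above the minimum at the reactant end of the path, with C9-S7 at 1.89 Å (bond order 0.76), C4-O8 at 2.77 Å (0.05).

At 98% of that stretch the path is not yet at its end: the energy there lies 5.0 kcal/mol above the minimum at the product end of the path. The calculation assigns the step a 4.6 kcal/mol reaction energy in electronic energy between the minima at the two ends of the path at B3LYP-D3(BJ)/def2-SVP in the gas phase. A basis as small as def2-SVP describes oxidised sulfur poorly. On the same geometries the more reliable ωB97M-V/def2-TZVP gives this step a reaction energy of -4.4 kcal/mol. In electronic energy the step is therefore downhill, not uphill.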